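`CCC1=C(C(=O)[CH2:3][C@H:2]2[CH2:1][CH2:7][C@@H:6]([CH:5](C)C)[CH2:8][CH2:4]2)[C@H](c2ccc(O)c(Cl)c2)NC(=O)N1`

A: The part that moves is the carbon ring of C2, C1, C7, C6, C8 and C4 in this molecule: `CCC1=C(C(=O)[CH2:3][C@H:2]2[CH2:1][CH2:7][C@@H:6]([CH:5](C)C)[CH2:8][CH2:4]2)[C@H](c2ccc(O)c(Cl)c2)NC(=O)N1`.

B: C2 carries the methylene C3, which leads to the ketone, and C6, across the ring from it, carries the isopropyl group through C5. What does the ring do?

A: The step is a cyclohexane ring passing out of its chair.

B: Which chair does it leave?

A: The chair is the one in which C3 on C2 is axial and C5 on C6 is equatorial.

B: The neural network potential OrbMol v2 gave both geometries and energies.

A: Before those numbers came in, a forecast was made from the drawing and the motion alone.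

B: The forecaster read one axial and one equatorial group as a cis pair, with the branched isopropyl group equatorial and the slimmer, unbranched side chain axial, and took this for probably the better chair, although it still paid for its axial carbon. Starting from the values of the unsubstituted ring, the forecaster reasoned that this strain would be partly released as C2 flattened, which would lower both the barrier and the end point a little. The twist-boat could seat both groups in roughly pseudo-equatorial positions, so the end point was judged to gain more than the barrier. The isopropyl group at C6 was thought to give a little back, through eclipsing as torsions passed through zero and a possible rotamer change at C5. The distant dihydropyrimidinone and chlorophenol parts were taken to act only through weak dispersion contact with the ketone arm, perhaps favouring the compact start. On those grounds the forecaster settled on a barrier and an end point each somewhat under those of the bare ring.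

A: What did the calculation find?

B: The ring begins as a chair and finishes as a twist-boat. The ring's puckering amplitude is 0.55 Å in the chair, 0.59 Å at the transition state and 0.79 Å in the twist-boat.

A: The measure is gas-phase electronic energy, from the first minimum.

B: The path begins with a climb of 12.4 kcal/mol to the saddle point.

A: The path started from a single initial conformer.

B: For the barrier the forecast stood at 9.8 kcal/mol, 2.6 kcal/mol too low.

A: The end lies 5.4 kcal/mol above the start. The profile then gives 7.0 kcal/mol for the reverse step.

B: The guess of 4.5 kcal/mol for end minus start turned out 0.9 kcal/mol too low.

A: The potential imitates ωB97M-V with def2-TZVPD.

B: A chair with an axial group need not be the lower of the ring's two chairs.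

A: This is the first leg of a ring inversion; the way on to the other chair was not computed.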